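Look first at what hangs on the reacting atoms in `C/[N:9]=[CH:7]/[O:3][c:4]1ncc(-c2cccnc2)cn1>>C[N:9]([CH:7]=[O:3])[c:4]1ncc(-c2cccnc2)cn1`. C4 is a ring carbon of a pyrimidine and stands between the two ring nitrogens, and the same ring also carries a pyridyl group. O3 links C4 to C7, a carbon bearing one hydrogen. C7 is double-bonded to N9, and N9 carries a methyl group. To get from left to right, the new bond C4-N9 forms and C4-O3 breaks. O3-C7 rises to a double bond, and C7-N9 drops to a single bond.

The step drawn here, read from left to right, is a Chapman rearrangement.

From these structures the forecaster reasoned that the ring around C4 was strongly electron-poor. It reasoned that C4 could then accept the lone pair of N9 and pass negative charge onto the ring nitrogens. The forecaster expected this to put the barrier well below that of a plain phenyl ring. The tight arrangement of N9, C7, O3 and C4 should work against the migration. The forecaster judged the lone pair on N9 to be a weak nucleophile. The forecaster concluded that these effects would settle at a barrier reachable by heating.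

For the overall step, the forecaster argued that the amide would be more stable than its imidate isomer, with the carbonyl and the nitrogen lone pair conjugating strongly. It expected conjugation of that nitrogen with the pyrimidine ring to help further, and it thought the loss of the aryl ether link would cost little. The step should then run clearly downhill.

Energies are given in electronic energy at ωB97M-V/def2-TZVP//B3LYP-D3(BJ)/def2-SVP in the gas phase and a barrier is counted from the reactant at its lowest located minimum, unless something else is named. In the calculation, the step has a barrier that comes to 34.4 kcal/mol in electronic energy above the reactant at its lowest located minimum at ωB97M-V/def2-TZVP//B3LYP-D3(BJ)/def2-SVP in the gas phase. The blind forecast of 31.0 kcal/mol for the barrier in electronic energy above the reactant at its lowest located minimum at ωB97M-V/def2-TZVP//B3LYP-D3(BJ)/def2-SVP in the gas phase lies 3.4 kcal/mol under the calculated value.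

Zero-point energy comes first, with a barrier that comes to 33.4 kcal/mol in electronic energy with zero-point energy above the reactant at its lowest located minimum at ωB97M-V/def2-TZVP//B3LYP-D3(BJ)/def2-SVP in the gas phase. The enthalpy of activation is the heat content of the transition state minus that of the reactant, with the zero-point and thermal energy of motion counted in. For the enthalpy, the calculation has a barrier that comes to 33.2 kcal/mol in enthalpy above the reactant at its lowest located minimum at ωB97M-V/def2-TZVP//B3LYP-D3(BJ)/def2-SVP in the gas phase. The barrier, counted from the reactant at its lowest located minimum, falls by 1.2 kcal/mol when enthalpy takes the place of electronic energy at B3LYP-D3(BJ)/def2-SVP in the gas phase.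

Free energy comes next, with a barrier that comes to 34.2 kcal/mol in free energy (harmonic, 1 atm) above the reactant at its lowest located minimum at ωB97M-V/def2-TZVP//B3LYP-D3(BJ)/def2-SVP in the gas phase. The barrier, counted from the reactant at its lowest located minimum, moves by 0.2 kcal/mol when free energy (harmonic, 1 atm) takes the place of electronic energy at B3LYP-D3(BJ)/def2-SVP in the gas phase: the two values count as about the same. The other standard state gives a barrier that comes to 34.2 kcal/mol in free energy (harmonic, 1 M) above the reactant at its lowest located minimum at ωB97M-V/def2-TZVP//B3LYP-D3(BJ)/def2-SVP in the gas phase. The treatment of the low modes brings a barrier that comes to 33.9 kcal/mol in free energy (low modes after Grimme, 1 atm) above the reactant at its lowest located minimum at ωB97M-V/def2-TZVP//B3LYP-D3(BJ)/def2-SVP in the gas phase. The barrier, counted from the reactant at its lowest located minimum, moves by 0.5 kcal/mol when free energy (low modes after Grimme, 1 atm) takes the place of electronic energy at B3LYP-D3(BJ)/def2-SVP in the gas phase: the two values count as about the same. Its partner at the other standard state is a barrier that comes to 33.9 kcal/mol in free energy (low modes after Grimme, 1 M) above the reactant at its lowest located minimum at ωB97M-V/def2-TZVP//B3LYP-D3(BJ)/def2-SVP in the gas phase.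

Now to where the step leads. The path shows a reaction energy that comes to -20.3 kcal/mol in electronic energy between the minima at the two ends of the path at B3LYP-D3(BJ)/def2-SVP in the gas phase. It also shows a reaction energy that comes to -16.6 kcal/mol in electronic energy between the minima at the two ends of the path at ωB97M-V/def2-TZVP//B3LYP-D3(BJ)/def2-SVP in the gas phase. The step as a whole has a reaction energy that comes to -24.2 kcal/mol in electronic energy between the reactant and the product, each at its lowest located minimum at ωB97M-V/def2-TZVP//B3LYP-D3(BJ)/def2-SVP in the gas phase. The blind forecast of -16.0 kcal/mol for the reaction energy in electronic energy between the reactant and the product, each at its lowest located minimum at ωB97M-V/def2-TZVP//B3LYP-D3(BJ)/def2-SVP in the gas phase lies 8.2 kcal/mol over the calculated value.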